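`CO[C:9]1=[N:7][C@H:8](OC(F)(F)F)[CH2:2]1`

Two substituted carbons flank the ring nitrogen of this azetine. C9 carries a methoxy group and is tied to N7 by the one double bond of the ring. C8 carries a hydrogen and a trifluoromethoxy group, is a stereocentre as drawn, and is joined to N7 by a single bond. C2, a methylene, closes the ring through single bonds to C8 and C9. The four ring atoms are thus C9, N7, C8 and C2. The step as drawn is `CO[C:9]1=[N:7][C@H:8](OC(F)(F)F)[CH2:2]1>>CO[C:9](/[N:7]=[CH:8]/OC(F)(F)F)=[CH2:2]`.

The step drawn here, read from left to right, is a four-electron ring opening of a 1-azetine.

Comparing the two sides, C2-C8 breaks, so the ring is gone. C2-C9 rises to a double bond, N7-C8 rises to a double bond, and C9-N7 drops to a single bond. The methoxy group stays on C9 and the trifluoromethoxy group stays on C8, and the stereocentre at C8 is absent from the open chain as drawn. The chain has a methylene end at C2, and its two double bonds are linked through the single bond C9-N7.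

The drawings settle which bonds change. They leave open how those changes run along the path and what they cost in energy. What follows is electronic energy at B3LYP-D3(BJ)/def2-SVP in the gas phase wherever nothing else is named, with each barrier counted from the minimum at the reactant end of the path. The bond orders are of Wiberg's kind, in the IAO basis.

How many stages does the path have? The path runs in one stage.

The bond to watch along the path is the ring bond C2-C8: 24% into the stretch of the path in which the bonds change, the electronic energy at B3LYP-D3(BJ)/def2-SVP in the gas phase stands at 23.5 kcal/mol above the minimum at the reactant end of the path; C2-C8 is 1.94 Å long (bond order 0.75).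

Where does the transition state lie? The transition state lies at 41% of the stretch of the path in which the bonds change, and judged by how far the bond changes have come, the transition state is central.

How high is that saddle point? The climb to it comes out as a barrier of 28.6 kcal/mol in electronic energy above the minimum at the reactant end of the path at B3LYP-D3(BJ)/def2-SVP in the gas phase. Beside it stands a barrier of 32.3 kcal/mol in electronic energy above the minimum at the reactant end of the path at ωB97M-V/def2-TZVP//B3LYP-D3(BJ)/def2-SVP in the gas phase.

Where on the stretch does C2-C8 reach the midpoint of its change? C2-C8 reaches half of its change at 41% of the stretch of the path in which the bonds change.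

Again at C2-C8, 95% into the stretch of the path in which the bonds change, the electronic energy at B3LYP-D3(BJ)/def2-SVP in the gas phase stands at 13.1 kcal/mol above the minimum at the reactant end of the path; C2-C8 is 2.61 Å long (bond order 0.11).

At 95% of that stretch the path is not yet at its end: the energy there lies 13.1 kcal/mol above the minimum at the product end of the path. The step has a reaction energy in electronic energy between the minima at the two ends of the path at B3LYP-D3(BJ)/def2-SVP in the gas phase that comes to 0.0 kcal/mol.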